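Let us begin at the reactant end of the path, with the two partners exactly as drawn. On one side you have the azide `N#Cc1cccc(N=[N+]=[N-])c1`, on the other the unsaturated aldehyde `C/C=C\C=O`, and the whole reaction, with its reacting atoms labelled, is `N#Cc1cccc([N:2]=[N+:8]=[N-:4])c1.C/[CH:3]=[CH:5]\C=O>>C[C@@H:3]1[N:2](c2cccc(C#N)c2)[N:8]=[N:4][C@@H:5]1C=O`.

As drawn, from left to right, this step is a 1,3-dipolar cycloaddition of an azide to an alkene.

Now read the labels with me. In the azide, N2 carries the aromatic ring with its cyano group, N8 is the central nitrogen, and N4 is the terminal one. In the alkene, C3 carries the methyl group, C5 carries the aldehyde group, and the double bond joins C3 and C5. Compare the two sides of the arrow and you can see what must change. N2-C3 forms and N4-C5 forms, so two new bonds join the partners. The product as drawn holds a ring of five atoms, with N2, N8, N4, C5 and C3 in it. C3-C5 drops to a single bond, and so does N2-N8. The formal charges of the azide, plus on N8 and minus on N4, are gone on the product side. The cyano group, the methyl group and the aldehyde group take no part in the bond changes as drawn: you find them in the product as they stand in the partners.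

You need two conventions for what comes next. The level is B3LYP-D3(BJ)/def2-SVP in the gas phase, the energies are given in electronic energy and a barrier is counted from the complex of the two partners, unless something else is named. By bond order is meant the Wiberg bond order in the IAO basis.

With that in hand, you can follow the path toward the product end. Where does the transition state lie? The transition state lies at 46% of the stretch of the path in which the bonds change.

Keep your eye on N2-C3 and N4-C5 at that place. Once 46% of the stretch of the path in which the bonds change lies behind, the electronic energy at B3LYP-D3(BJ)/def2-SVP in the gas phase has come to 19.0 kcal/mol above the complex of the two partners; N2-C3 measures 2.09 Å (bond order 0.36), N4-C5 measures 2.18 Å (0.34).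

How far have the forming bonds got, measured by bond order? At the transition state the two forming bonds stand, on average, at 37% of their change in bond order; under 40% counts as early and over 60% as late, so it is early; the per cent of the stretch measures something else, the place on the way.

And how high is the barrier you have just reached? The calculation gives a barrier that comes to 19.0 kcal/mol in electronic energy above the complex of the two partners at B3LYP-D3(BJ)/def2-SVP in the gas phase. Right beside it stands a barrier that comes to 22.9 kcal/mol in electronic energy above the complex of the two partners at ωB97M-V/def2-TZVP//B3LYP-D3(BJ)/def2-SVP in the gas phase.

The path has a single stage.

Now go on toward the product end, and return to N2-C3 and N4-C5, the two bonds that close the ring. What do N2-C3 and N4-C5 look like on the product side of the barrier? Once 73% of the stretch of the path in which the bonds change lies behind, the electronic energy at B3LYP-D3(BJ)/def2-SVP in the gas phase has come to 10.5 kcal/mol above the complex of the two partners; N2-C3 measures 1.79 Å (bond order 0.70), N4-C5 measures 1.88 Å (0.68).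

At 73% of that stretch the path is not yet at its end: the energy there lies 26.1 kcal/mol above the minimum at the product end of the path. The step as a whole comes with a reaction energy of -15.6 kcal/mol in electronic energy between the minima at the two ends of the path at B3LYP-D3(BJ)/def2-SVP in the gas phase.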